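`CS[CH:7]=[C:3]=O.Fc1cc(F)cc([CH:6]=[O:5])c1>>CS[C@H:7]1[C:3](=O)[O:5][C@@H:6]1c1cc(F)cc(F)c1`

`O=[C:3]=[CH:7]F.Fc1cc(F)cc([CH:6]=[O:5])c1>>O=[C:3]1[C@@H:7](F)[C@H:6](c2cc(F)cc(F)c2)[O:5]1`

The two reactions shown share their class: either one, taken from left to right as drawn, is a [2+2] cycloaddition of a ketene with a carbonyl compound to a beta-lactone.

Both reactions use the same aldehyde, a benzaldehyde with two fluorines on the aromatic ring; its carbonyl carbon is C6 and its carbonyl oxygen is O5. On the left-hand side of the methylthio member, that aldehyde stands beside a ketene bearing a methylthio group. On the left-hand side of the fluoro member, it stands beside a ketene bearing a fluorine atom. In each ketene the central carbon, C3, carries the oxygen, and the end carbon, C7, carries one hydrogen and the varied group. The right-hand side of each reaction is a single molecule, a beta-lactone. Its ring holds four atoms, three carbons and one oxygen. Two bonds are new on the right-hand side: C7-C6 forms between the ketene end carbon and the aldehyde carbon, and C3-O5 forms between the ketene central carbon and the aldehyde oxygen. Two double bonds are gone: C7-C3 drops to a single bond, and C6-O5 drops to a single bond. The one group changed from one member to the other is the substituent on C7: a methylthio group, bonded through its sulfur, in the methylthio member, and a fluorine atom in the fluoro member. On each side the group sits directly on an atom whose bonds change: on the left-hand side C7 is the ketene end carbon, and on the right-hand side it is a ring carbon bonded to C3 and C6.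

Both reaction energies are defined alike: the difference between the separate, relaxed molecules of the two sides, with the left-hand side subtracted; reaction energies are ranked with their signs, the more negative being the lower, and not ranked at 1.0 kcal/mol or less apart; the four reaction energies are electronic energies, computed for the gas phase; structures are not part of the comparison: reactants and products are those optimised at B3LYP-D3(BJ)/def2-SVP for both levels. For the reaction energy at B3LYP-D3(BJ)/def2-SVP the calculation returns -28.2 kcal/mol for the methylthio member and -40.0 kcal/mol for the fluoro member: a difference of 11.8 kcal/mol, and the fluoro member lies lower. The reaction energies at B3LYP-D3(BJ)/def2-TZVP are -22.4 kcal/mol (the methylthio member) and -34.7 kcal/mol (the fluoro member): the fluoro member is lower in reaction energy by 12.3 kcal/mol. The difference, the fluoro member's reaction energy less the methylthio member's, is what a formal exchange would cost or give: the fluoro member's reaction forwards together with the methylthio member's backwards. The shifts from B3LYP-D3(BJ)/def2-SVP to B3LYP-D3(BJ)/def2-TZVP are +5.8 kcal/mol (the methylthio member) and +5.3 kcal/mol (the fluoro member); the difference between the two changes by 0.5 kcal/mol, from -11.8 kcal/mol to -12.3 kcal/mol. The count for this class covers 461 pairs built from 357 reactions: a pair's difference changes by a median of 0.4 kcal/mol, against 6.2 kcal/mol for a reaction energy alone, both as sizes; in eight pairs out of ten the change is 1.1 kcal/mol or less; for the 393 pairs that can be ranked at B3LYP-D3(BJ)/def2-SVP, the ranking at B3LYP-D3(BJ)/def2-TZVP is the same in 382, reversed in none and too close to call in 11; that count includes this pair. Looking ahead to the next pair of this class, take the difference at B3LYP-D3(BJ)/def2-TZVP to be its value at B3LYP-D3(BJ)/def2-SVP: within 1.1 kcal/mol of that value eight times out of ten; in 382 of the 393 ranked pairs the lower member stays the same; single reaction energies are shifted at least twice as much, 6.2 kcal/mol against 0.4 kcal/mol in the median; the 1.1 kcal/mol reflects how the differences scatter, not how accurate either level is. For this pair the rule is off by 0.5 kcal/mol, a miss within the 1.1 kcal/mol that covers eight pairs in ten; at B3LYP-D3(BJ)/def2-SVP as at B3LYP-D3(BJ)/def2-TZVP, the lower reaction energy belongs to the fluoro member.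

How often such an estimate holds was counted on some computed cases of the class; for further cases it may hold less often.

B3LYP-D3(BJ)/def2-TZVP puts the reaction energies too high: on the same geometries ωB97M-V/def2-TZVP gives -29.8 kcal/mol for the methylthio member and -42.1 kcal/mol for the fluoro member.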